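`N#C[c:2]1[cH:1][cH:7]o[cH:3]1.CNC(=O)[CH:4]=[CH2:5]`

Six atoms take part: C7, C1, C2 and C3 of the furan, C4 and C5 of the alkene. I start with the two molecules. The diene is `N#C[c:2]1[cH:1][cH:7]o[cH:3]1`. Its cyano group stands on C2. The ring oxygen joins C7 and C3. The other molecule is `CNC(=O)[CH:4]=[CH2:5]`. Its amide carbon is bonded to C4, and C5 is the methylene end.

Now I follow the bonds. C7-C5 forms. C3-C4 forms. C7-C1 drops to a single bond. C2-C3 drops to a single bond. C5-C4 drops to a single bond. C1-C2 rises to a double bond. That gives `CNC(=O)[C@H:4]1[C@H:3]2O[C@H:7]([CH:1]=[C:2]2C#N)[CH2:5]1`, with the oxygen as a bridge between C7 and C3. At the saddle point the reacting atoms form a ring of six atoms. Its shape is exo, and the acrylamide is s-cis.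

The saddle point and the minima on both sides were optimised at B3LYP-D3(BJ)/def2-SVP. Every other level is a single point on those structures. I need a convention now: energies are given in electronic energy at B3LYP-D3(BJ)/def2-SVP in the gas phase, unless something else is named, and a barrier is counted from the separated molecules.

What is open? How high is the barrier at each level? What does leaving the geometry's own level do to it? And what does each level give for the reaction energy?

I take the shifts in turn. To begin, in electronic energy in the gas phase, the change from B3LYP-D3(BJ)/def2-SVP to B3LYP/6-31G(d)//B3LYP-D3(BJ)/def2-SVP raises the barrier, counted from the separated molecules, by 7.5 kcal/mol. Next, in electronic energy in the gas phase, the change from B3LYP-D3(BJ)/def2-SVP to M06-2X/def2-TZVP//B3LYP-D3(BJ)/def2-SVP raises the barrier, counted from the separated molecules, by 3.5 kcal/mol. Then, in electronic energy in the gas phase, the change from B3LYP-D3(BJ)/def2-SVP to ωB97M-V/def2-TZVP//B3LYP-D3(BJ)/def2-SVP raises the barrier, counted from the separated molecules, by 3.3 kcal/mol.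

Now the barriers themselves, same order of levels. The geometry's own level yields a barrier of 16.4 kcal/mol in electronic energy above the separated molecules at B3LYP-D3(BJ)/def2-SVP in the gas phase. The second entry is a barrier of 23.9 kcal/mol in electronic energy above the separated molecules at B3LYP/6-31G(d)//B3LYP-D3(BJ)/def2-SVP in the gas phase. The third single point returns a barrier of 19.8 kcal/mol in electronic energy above the separated molecules at M06-2X/def2-TZVP//B3LYP-D3(BJ)/def2-SVP in the gas phase. The fourth comes out as a barrier of 19.6 kcal/mol in electronic energy above the separated molecules at ωB97M-V/def2-TZVP//B3LYP-D3(BJ)/def2-SVP in the gas phase.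

I turn to the other side of the step, reactants against product. The optimisation level has a reaction energy in electronic energy between the separate, relaxed molecules of the two sides at B3LYP-D3(BJ)/def2-SVP in the gas phase that comes to -13.1 kcal/mol. After it stands a reaction energy in electronic energy between the separate, relaxed molecules of the two sides at B3LYP/6-31G(d)//B3LYP-D3(BJ)/def2-SVP in the gas phase that comes to -7.2 kcal/mol. Then I find a reaction energy in electronic energy between the separate, relaxed molecules of the two sides at M06-2X/def2-TZVP//B3LYP-D3(BJ)/def2-SVP in the gas phase that comes to -12.4 kcal/mol. To close, the calculation gives a reaction energy in electronic energy between the separate, relaxed molecules of the two sides at ωB97M-V/def2-TZVP//B3LYP-D3(BJ)/def2-SVP in the gas phase that comes to -15.9 kcal/mol.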